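As drawn, the reactant `C[C:9](=O)[N:3](C)[CH:2](C)[O:7]O` carries an acetyl group on N3 through the carbonyl carbon C9, and N3 bears in addition a methyl group and the carbon C2. That carbon C2 holds a methyl group, one hydrogen and the hydroperoxy group, attached through O7, whose other neighbour is the oxygen that bears the hydrogen. The products are `C/[N:3]=[CH:2]\C` and `C[C:9](=O)[O:7]O`. Reading one side against the other, C9-O7 forms, N3-C9 breaks, C2-O7 breaks, and C2-N3 rises to a double bond. The four atoms C9, N3, C2 and O7 are the reacting atoms, and they make up a ring of four atoms at the transition state.

A forecaster who saw only the structures reasoned along the lines of an acyl transfer. It reasoned that a four-centre array is costly and that the amide carbon should be a weak electrophile. Against this, the forecaster judged the peroxide oxygen to be a good nucleophile, and it thought both fragments would be stabilised. From this balance it expected a barrier that would be high but still within thermal reach. The forecaster argued that addition should come before loss of nitrogen, since the amide nitrogen would be a poor leaving group until the carbonyl carbon had become tetrahedral-like. C9-O7 was therefore expected to change before N3-C9. The forecaster pictured an addition stage that would be followed by a fragmentation stage, all through a single transition state. With formation expected ahead of cleavage, it guessed that the transition state would lie midway.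

Two conventions are needed before the path is followed. For the energies, what follows is electronic energy at B3LYP-D3(BJ)/def2-SVP in the gas phase wherever nothing else is named, with each barrier counted from the minimum at the reactant end of the path. For the bonds, bond orders are Wiberg bond orders in the IAO basis.

The place to look at on the way up is the top of the profile, where all three ring bonds that form or break can be inspected side by side: at 49% of the stretch of the path in which the bonds change the electronic energy at B3LYP-D3(BJ)/def2-SVP in the gas phase is 48.3 kcal/mol above the minimum at the reactant end of the path, with C9-O7 at 1.77 Å (bond order 0.51), N3-C9 at 1.59 Å (0.74), C2-O7 at 2.13 Å (0.26). The calculation yields a barrier in electronic energy above the minimum at the reactant end of the path at B3LYP-D3(BJ)/def2-SVP in the gas phase that comes to 48.3 kcal/mol. A single-point refinement on the same geometry returns a barrier in electronic energy above the minimum at the reactant end of the path at ωB97M-V/def2-TZVP//B3LYP-D3(BJ)/def2-SVP in the gas phase that comes to 50.6 kcal/mol. On the height of the climb, the blind forecast of 40.0 kcal/mol for the barrier in electronic energy above the minimum at the reactant end of the path at B3LYP-D3(BJ)/def2-SVP in the gas phase was 8.3 kcal/mol too low. The blind forecast that the transition state would be central holds: judged by how far the bond changes have come, the transition state is central.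

What remains to be inspected beyond the top is the state of the acetyl group between its old and its new partner, and the separation of C2 from O7. Close to the product end of the stretch, at 98% of the stretch of the path in which the bonds change the electronic energy at B3LYP-D3(BJ)/def2-SVP in the gas phase is 22.7 kcal/mol above the minimum at the reactant end of the path, with C9-O7 at 1.38 Å (bond order 1.02), N3-C9 at 2.22 Å (0.13), C2-O7 at 2.62 Å (0.01).

Do the bonds change one after the other? On this question the computed profile is explicit for one pair of bonds: along the path C2-O7 changes before N3-C9. As regards the new bond and the amide bond, the blind forecast that C9-O7 would change before N3-C9 along the path has the numbers leaning in its favour: they put C9-O7 ahead, though not by enough on every measure for a firm call. Turning to the overall form of the profile, the forecast that the path would run in two stages does not hold: the path runs in one stage.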